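Two molecules stand on the left of this reaction: `Cc1nn(CCO)c(C)c1C[N@H+:8]([C@H](c1ccccc1)c1nccn1C)[C@:11](Oc1ccccc1)(OC(C)(C)C)[O-:10].[nH:7]1[c:9](=[O:5])cccc1>>c1(C)n(nc(C)c1C[N:8]([C@@:11](Oc1ccccc1)([OH:10])OC(C)(C)C)[C@H](c1ccccc1)c1n(ccn1)C)CCO.c1c[n:7][c:9](cc1)[OH:5]`. In the substrate, N8 carries a positive charge and H8, and it is bonded to C11. C11 also bears O10, which carries the negative charge, and beside it a phenoxy group and a tert-butoxy group. N8 has two further neighbours: a methylene group on a pyrazole ring, and a carbon bearing a phenyl ring and a methylimidazole ring. In the pyridone, N7 carries H7 and is bonded to C9, and C9 carries O5 as a carbonyl oxygen.

Which bonds have to change? On the right, the former H7 sits on O10 and the former H8 sits on O5. So O10-H7 and H8-O5 form, while N8-H8 and N7-H7 break. O5-C9 turns into a single bond, and both formal charges are gone from the drawing. The change drawn is a proton relay by way of 2-pyridone which converts a zwitterionic tetrahedral adduct into the neutral one.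

What should happen, judged from these structures alone? For the barrier, the forecaster reasoned that separated charges within one molecule are costly, and that neutralising them should release much energy. It assumed that the heavy atoms would need to shift only slightly. For the lengths at the saddle point, the forecaster reasoned that O10 is the strongest base present, so H7 should reach it first. That should build pyridonate character on O5, which should then pull H8 from N8. H8 should remain mainly on N8, and H8-O5 should be a long and partly formed contact, while O10-H7 should be fairly short.

How long are the four bonds to H7 and H8 in the calculation? In the reactant, the computed structure has N8-H8 at 1.04 Å at the reactant end of the path and an N7-H7 distance of 1.04 Å at the start of the path. The saddle point shows O10-H7 of length 1.04 Å and H8-O5 at 1.32 Å and N8-H8 at 1.19 Å and N7-H7 at 1.56 Å at the transition state. In the product, the computation finds O10-H7 at 1.00 Å at the path's product end and an H8-O5 distance of 1.00 Å in the path's last minimum. As to the proton on O10, the blind forecast of 1.20 Å for O10-H7 in the transition state ended up 0.16 Å too long. The guess of 1.45 Å for H8-O5 proved 0.13 Å too long.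

What do the bond orders add? The Wiberg bond orders are those of GFN2-xTB. For the bonds that form, the saddle point has a bond order of 0.68 for O10-H7 at the saddle and a bond order of 0.34 for H8-O5. For the bonds that break, it has a bond order of 0.54 for N8-H8 and a bond order of 0.17 for N7-H7. Two carbon-oxygen bonds show a bond order of 1.05 for C11-O10 and a bond order of 1.33 for O5-C9.

What is the barrier? A neural network potential named OrbMol v2 gave the coordinates and energies. Barriers count from the starting minimum, in gas-phase free energy (low modes after Grimme, 298 K, 1 atm), if nothing else is said; in that minimum the molecules lie together as a single complex. The calculation arrives at a barrier that comes to 4.7 kcal/mol. The blind guess of 3.0 kcal/mol for the barrier proved 1.7 kcal/mol too low. The barrier is that of a single starting conformer.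

And what is the balance of the step? Here the calculation returns a reaction energy of 2.5 kcal/mol between the minima at either end, the products lying together as one complex. At this level the step between these minima is uphill, so the guess that neutralising the charges should release much energy did not hold. The potential was fitted to ωB97M-V with def2-TZVPD. To agree with DFT on steps of this kind, the energy of the saddle point was lowered by three tenths of a kcal/mol.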